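The methylcarbamoyl member: `CNC(=O)[C:5]([CH2:1][O:8][C:3](OC)=[CH2:7])=[CH2:9]>>CNC(=O)[C:5](=[CH2:1])[CH2:9][CH2:7][C:3](OC)=[O:8]`

The dimethylcarbamoyl member: `CO[C:3](=[CH2:7])[O:8][CH2:1][C:5](C(=O)N(C)C)=[CH2:9]>>CO[C:3]([CH2:7][CH2:9][C:5](C(=O)N(C)C)=[CH2:1])=[O:8]`

The pair shown is made of two reactions of a single class: each time, from left to right as drawn, a Claisen-type [3,3]-sigmatropic rearrangement of an allyl vinyl or allyl aryl ether, sulfide or amine.

The single change between the two: the hydrogen on the amide nitrogen of the methylcarbamoyl member is a methyl group in the dimethylcarbamoyl member. The rest of this account is the same for both members. On the left-hand side stands an open-chain ether: O8 links C1 to C3, C3 also carries a methoxy group, and C1 is attached to C5. On the right-hand side stands a methyl ester with C3 as its carbonyl carbon, and a chain through C7 and C9 runs from C3 to C5. C7-C9 is the new bond; O8-C1 is lost. As drawn, C3-O8 rises to a double bond, C1-C5 rises to a double bond, C7-C3 drops to a single bond, and C5-C9 drops to a single bond. Now the position of the varied group. The carbamoyl group sits on C5 on both sides, and C5 is itself an atom whose bonds change. The carbonyl carbon of that group is bonded directly to C5. The nitrogen lies beyond this carbon, and the hydrogen or methyl group that differs stands on the nitrogen, further off from every atom whose bonds change.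

Two reaction energies within 1.0 kcal/mol of each other are too close to call; otherwise the more negative one is named as the lower; reactants and products keep the structures optimised at B3LYP-D3(BJ)/def2-SVP, at whichever level their energy is computed; gas phase and electronic energy are common to the four reaction energies; a reaction energy is, for both members, the difference between the reactant and the product, each at its lowest located minimum, left-hand side subtracted from right-hand side.

At B3LYP-D3(BJ)/def2-SVP, -37.3 kcal/mol is computed as the reaction energy of the methylcarbamoyl member, -38.2 kcal/mol as that of the dimethylcarbamoyl member: too close to call, the difference being 0.9 kcal/mol.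

For the reaction energy at ωB97M-V/def2-TZVP the calculation returns -37.4 kcal/mol for the methylcarbamoyl member and -39.1 kcal/mol for the dimethylcarbamoyl member; the dimethylcarbamoyl member's reaction energy is the lower of the two, by 1.7 kcal/mol.

Subtracting the methylcarbamoyl member's reaction energy from the dimethylcarbamoyl member's gives the energy of a formal exchange: the dimethylcarbamoyl member's reaction forwards, the methylcarbamoyl member's backwards.

On going from B3LYP-D3(BJ)/def2-SVP to ωB97M-V/def2-TZVP the reaction energy of the methylcarbamoyl member shifts by -0.1 kcal/mol, the one of the dimethylcarbamoyl member by -0.9 kcal/mol; with its sign, the difference is -0.9 kcal/mol before and -1.7 kcal/mol after the change, 0.8 kcal/mol apart.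

From 1,490 reactions of this class 1,459 pairs were formed and counted: one reaction energy shifts by 1.1 kcal/mol and a pair's difference by 0.7 kcal/mol (median sizes); in eight pairs out of ten the difference changes by 1.5 kcal/mol at most; ranking is possible at B3LYP-D3(BJ)/def2-SVP for 1,071 pairs: at ωB97M-V/def2-TZVP the ranking comes out the same in 929, opposite in 1, too close to call in 141; this pair is one of the pairs counted for the class.

For a pair of the class that was not counted, take the difference at ωB97M-V/def2-TZVP to be its value at B3LYP-D3(BJ)/def2-SVP: within 1.5 kcal/mol of that value eight times out of ten; the ranking is kept in 929 of 1,071 ranked pairs; one reaction energy alone shifts by 1.1 kcal/mol in the median, more than the 0.7 kcal/mol of a difference but short of double; agreement between the two settings is counted; the accuracy of either level is a separate matter.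

The rule, applied to this pair, misses by 0.8 kcal/mol, within the 1.5 kcal/mol allowed; no ranking can be given at B3LYP-D3(BJ)/def2-SVP; at ωB97M-V/def2-TZVP the dimethylcarbamoyl member is the lower.

How often such an estimate holds was counted on some computed cases of the class; for further cases it may hold less often.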